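Student: What happens at the atoms in this step, `F[C:4][F:5].CC[C:1]#[C:2]Cl>>CC[C:1]1=[C:2](Cl)[C@@:4]1(F)[F:5]`?

Tutor: Start with the groups on the reacting atoms. In the alkyne `CC[C:1]#[C:2]Cl`, C1 carries an ethyl group and C2 carries a chlorine atom, and neither carbon has a hydrogen on it. C1 and C2 are joined by a triple bond. In the carbene `F[C:4][F:5]`, C4 carries two fluorine atoms, one of them labelled F5. The step drawn here, read from left to right, is an addition of a singlet carbene to an alkyne (a cyclopropene forms). Two bonds form, C4-C1 and C4-C2, both to the one carbene carbon. C1-C2, a triple bond in the alkyne, is a double bond in `CC[C:1]1=[C:2](Cl)[C@@:4]1(F)[F:5]`. C4 has two bonds in the carbene and four in the product, and C1, C2 and C4 make up a three-membered ring as drawn.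

A barrier is counted from the separated molecules; the structures are the gas-phase ones throughout, and a solvent model is laid on them in single-point calculations; every barrier here is an electronic energy at B3LYP-D3(BJ)/def2-SVP. In the gas phase this step's barrier is 2.6 kcal/mol; in a conductor-like polarizable continuum model of toluene it is 3.0 kcal/mol; that makes a shift of +0.4 kcal/mol. Taking the 101 counted steps of the class together, a median shift of +0.7 kcal/mol is found, and a span of +0.5 kcal/mol to +1.0 kcal/mol for eight of ten; this step belongs to those counted and lies below that span. If a further step of this class is in question, the barrier in the conductor-like model of toluene is estimated as the one in the gas phase plus 0.7 kcal/mol; that estimate has a margin of 0.3 kcal/mol, the span's greatest distance from the median; that margin is on the change of medium alone. With this step's own numbers the rule reads 2.6 kcal/mol plus 0.7 kcal/mol, or 3.3 kcal/mol, beside 3.0 kcal/mol computed in the conductor-like model of toluene, and that leaves 0.3 kcal/mol, inside the margin; had nothing been added, 0.4 kcal/mol would lie between the two; a step past the span's end nearer the median may still be inside the margin, which goes by the longer side.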